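`C[C:1](C)=[NH:3].C#[C:5][NH:2]C`

Question: what does replacing the hydrogen on N2 by a methyl group do to the barrier of this four-centre exchange, and what does the saddle point show in each case?

Read the structures as drawn. The imine `C[C:1](C)=[NH:3]` carries two methyl groups on C1 and a hydrogen on N3. Its partner in the methyl member is `C#[C:5][NH:2]C`, in which N2 is bonded to the alkyne carbon C5, to a hydrogen and to a methyl group. In the hydrogen member the partner is `C#[C:5][NH2:2]`, with two hydrogens on N2. In the product, `C#[C:5][NH:3][C:1](C)(C)[NH:2]C` or `C#[C:5][NH:3][C:1](C)(C)[NH2:2]`, C1 bears two methyl groups and two nitrogens. N2-C1 forms, C5-N3 forms and N2-C5 breaks, while C1-N3 drops to a single bond. The four reacting atoms make up a ring of four at the transition state. The varied group sits directly on N2, an atom that gains one bond and gives up another.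

The forecaster reasoned that two effects would oppose each other. The methyl group should make N2 a better donor toward C1, and it should help N2 bear the partial positive charge that was expected there. Against this, the forecaster thought that the methyl group would come near the two methyl groups on C1, and that a stronger donor nitrogen would be harder to detach from C5. The forecaster judged that the electronic help would outweigh the rest by a small margin.

For the energies, barriers are counted from the separate reactants, each as the data set optimised it on its own; unless something else is named they are given in electronic energy, in the gas phase, at B3LYP-D3/TZVP. The energies are the RGD1 data set's own, at B3LYP-D3/TZVP; the set assigned each saddle point to its reaction with a trained classifier and reports no path followed from any of them at a DFT level; bond orders and charges are ours, at B3LYP-D3(BJ)/def2-SVP on the data set's geometries. On which member comes out below the other: the blind forecast that the methyl member would have the lower barrier holds: the barrier in electronic energy at B3LYP-D3/TZVP in the gas phase (above the separate reactants, each as the data set optimised it on its own) for the hydrogen member, 52.5 kcal/mol, is higher than that for the methyl member, 49.5 kcal/mol. The calculation gives the difference directly: the barrier in electronic energy at B3LYP-D3/TZVP in the gas phase (above the separate reactants, each as the data set optimised it on its own) of the methyl member lies 3.0 kcal/mol below that of the hydrogen member.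

Now the saddle points, one bond at a time. For what follows, the bond orders are of Wiberg's kind, in the IAO basis and the charges are IAO charges, at B3LYP-D3(BJ)/def2-SVP on the data set's geometries. The varied group stands on N2. The bond to ask about next is the new one from N2 to C1, and the calculation gives that C1-N2 at the transition state of the hydrogen member, 1.99 Å, is shorter than N2-C1 at the transition state of the methyl member, 2.06 Å. For the bond that N2 gives up, N2-C5 at the transition state of the hydrogen member, 1.49 Å, and that bond at the transition state of the methyl member, 1.49 Å, are about the same. For the other new bond, N3-C5 at the transition state of the hydrogen member, 1.57 Å, and C5-N3 at the transition state of the methyl member, 1.58 Å, are about the same.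

Within the methyl member, at the transition state of the methyl member, N2-C1 is less advanced than C5-N3, and at the transition state of the methyl member, N2-C5 is less advanced than C5-N3. Within the hydrogen member, at the transition state of the hydrogen member, N3-C5 is further along than C1-N2, and at the transition state of the hydrogen member, N3-C5 is further along than N2-C5. On the position of the saddle point, the transition state is central in both members.

Then the charges on the four ring atoms. On the substituted nitrogen, the charge on N2 at the transition state of the methyl member, -0.29 e, is more positive than that at the transition state of the hydrogen member, -0.42 e. On its new neighbour, the charge on C1 at the transition state of the hydrogen member, 0.28 e, and that at the transition state of the methyl member, 0.27 e, are about the same. On the imine nitrogen, the charge on N3 at the transition state of the hydrogen member, -0.40 e, and that at the transition state of the methyl member, -0.38 e, are about the same, and on the alkyne carbon, the charge on C5 at the transition state of the hydrogen member, 0.05 e, and that at the transition state of the methyl member, 0.04 e, are about the same.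

For the product side, the reaction energy in electronic energy at B3LYP-D3/TZVP in the gas phase (between the molecules of the two sides, each as the data set optimised it on its own) for the hydrogen member, -12.9 kcal/mol, and that for the methyl member, -12.1 kcal/mol, are about the same.

On the size of the gap: the blind forecast of 1.2 kcal/mol for the gap by which the methyl member would lie below the other, both barriers taken in electronic energy at B3LYP-D3/TZVP in the gas phase (above the separate reactants, each as the data set optimised it on its own), came out 1.8 kcal/mol too small, which counts as a hit.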